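`C[C@H:5]1[CH:8]=[C:2](c2ccc(F)cc2)[CH2:3][S:1]1(=O)=O>>C/[CH:5]=[CH:8]/[C:2](c1ccc(F)cc1)=[CH2:3].O=[S:1]=O`

`CC(=O)OC[C:2]1=[CH:8][C@H:5](C)[S:1](=O)(=O)[CH2:3]1>>CC(=O)OC[C:2](/[CH:8]=[CH:5]/C)=[CH2:3].O=[S:1]=O`

Read from left to right, both reactions drawn here are of one class: each is a cheletropic loss of sulfur dioxide from a 3-sulfolene to a diene.

Both reactions start from one ring and make one set of bond changes. In the 4-fluorophenyl member and in the acetoxymethyl member alike, the starting material is a five-membered ring of four carbons and one sulfur: S1, C5, C8, C2 and C3 in turn, with C3 bonded back to S1. S1 carries two oxygens as a sulfone. C5 carries a methyl group and a hydrogen, and it is the one stereocentre of the molecule. C8 and C2 are joined by the ring's double bond, and C3 is a plain methylene.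

Two bonds break: C5-S1 and C3-S1. The sulfur leaves with both of its oxygens as sulfur dioxide. In the carbon chain left behind, C5-C8 rises to a double bond, C2-C3 rises to a double bond, and C8-C2 drops to a single bond. The other product is an open diene with C5, C8, C2 and C3 in a row, the methyl group still on C5, the double bond at C5-C8 drawn trans, and C3 as a terminal methylene.

The one group that changes sits on C2. In the 4-fluorophenyl member, C2 carries a benzene ring with fluorine opposite the point of attachment. In the acetoxymethyl member, C2 carries a methylene bonded to the oxygen of an acetate ester. C2 stands next to C3, the carbon bonded to S1, and its own bonds to C3 and C8 change order as drawn. The group stays on C2 in the diene.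

A gap is called only where it is larger than 1.0 kcal/mol; the zero of both barriers is the reactant at its lowest located minimum; every barrier below is computed at B3LYP-D3(BJ)/def2-SVP in the gas phase; the geometries come from B3LYP-D3(BJ)/def2-SVP for both kinds of energy, the harmonic frequencies from the same level; 298.15 K and 1 atm, ideal gas, are the conditions of the free energies. For the 4-fluorophenyl member the barrier in electronic energy is 19.5 kcal/mol, for the acetoxymethyl member it is 16.2 kcal/mol; between the two lies a gap of 3.3 kcal/mol, the acetoxymethyl member being the lower. The barriers in free energy are 16.8 kcal/mol for the 4-fluorophenyl member and 15.0 kcal/mol for the acetoxymethyl member, a gap of 1.8 kcal/mol with the acetoxymethyl member as the lower. Between electronic energy and free energy the two barriers move by -2.7 kcal/mol (the 4-fluorophenyl member) and -1.2 kcal/mol (the acetoxymethyl member): the gap (the acetoxymethyl member's barrier less the 4-fluorophenyl member's) goes from -3.3 kcal/mol to -1.8 kcal/mol and so moves by 1.5 kcal/mol. Over 397 counted pairs, made of 293 reactions of this class, a gap moves by 0.4 kcal/mol in the median where a barrier moves by 2.5 kcal/mol (sizes alone), and by 1.2 kcal/mol or less in eight pairs of ten; among the 225 pairs with a called gap in electronic energy the order is the same in free energy for 179, the other way round for none and too close to call for 46; this pair is among those counted. Where a further pair of the class comes in, carry the gap over from electronic energy to free energy unchanged and allow 1.2 kcal/mol, which covers eight cases of ten; against a gap's 0.4 kcal/mol, a barrier's own median move is 2.5 kcal/mol: twice as much or more; the 1.2 kcal/mol comes from the spread of the gaps' moves and holds nothing of the error of the harmonic treatment. This pair's gap moves by 1.5 kcal/mol, beyond the 1.2 kcal/mol that eight of ten keep; the pair's order holds: the acetoxymethyl member has the lower barrier in electronic energy and in free energy.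

How often such an estimate holds was counted on some computed cases of the class; for further cases it may hold less often.

Outside that comparison, on the same geometries, the more reliable ωB97M-V/def2-TZVP gives electronic barriers of 32.4 kcal/mol for the 4-fluorophenyl member and 30.7 kcal/mol for the acetoxymethyl member. In free energy, by the same corrections as above, they become 29.7 kcal/mol for the 4-fluorophenyl member and 29.5 kcal/mol for the acetoxymethyl member, so there the two barriers are too close to rank.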